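We have one bond to make and one to break, and here is the step as drawn: `c1cc(Cc2[c:4]([O-:3])n(nc2-c2ccc(cc2)[N+]([O-])=O)C(=S)N)cc(Cl)c1.C[CH2:2][Br:9]>>c1(ccc(cc1)-c1nn(C(N)=S)[c:4](c1Cc1cccc(c1)Cl)[O:3][CH2:2]C)[N+]([O-])=O.[Br-:9]`. O3-C2 forms and C2-Br9 breaks. In the substrate, O3 carries the formal negative charge and sits on C4 of the ring. In the bromoethane, C2 carries Br9. In the products, O3 is bonded to both C4 and C2, and Br9 stands alone as an anion.

As drawn, the step is a substitution of halide by an aryloxide.

Now the questions for the board. How high does the saddle point lie above the reactants? Does that height stay put when we change the kind of energy? And does it stay put when we change the zero of the count?

We write up the setting: gas-phase electronic energy, with barriers measured from the separate molecules, where nothing else is named. The origin of energies and geometries is OrbMol v2, a neural network potential. For our step, the calculation finds a barrier that comes to 14.7 kcal/mol above the separated molecules, in electronic energy. One starting conformer lies behind the barrier.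

Let us turn to the kind of energy. The treatment of low modes after Grimme gives each vibration an entropy between that of a harmonic oscillator and that of a free rotor, the softer the vibration the closer to the rotor, while zero-point energy and enthalpy stay harmonic. With that treatment we write down a barrier that comes to 27.6 kcal/mol above the separated molecules, in free energy (low modes after Grimme, at 298 K and 1 atm). Free energy in place of electronic energy lifts the barrier counted from the separate molecules by 12.9 kcal/mol.

Now we return to electronic energy and move the zero. That brings us to a barrier that comes to 24.3 kcal/mol above the partners' complex, in electronic energy. The electronic barrier is 9.6 kcal/mol higher from the complex of the two partners than from the separate molecules. Keeping this zero, we turn to free energy once more, and the board carries a barrier that comes to 24.5 kcal/mol above the complex of the two partners, in free energy. The potential mimics ωB97M-V with def2-TZVPD.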